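I start with the drawing and with what sits on the reacting atoms. The dimethoxymethyl member is drawn as `COC(OC)[C:6]#[C:8][C:3]1([O:2][S:5]C)CCC1>>COC(OC)[C:6](=[C:8]=[C:3]1CCC1)[S@:5](C)=[O:2]`. The pentafluorophenyl member starts from `C[S:5][O:2][C:3]1([C:8]#[C:6]c2c(F)c(F)c(F)c(F)c2F)CCC1`. C3 belongs to a four-membered ring and carries O2. O2 is bonded to S5, and S5 carries a methyl group. C3 is also bonded to C8, and C8 is triple-bonded to C6. Those parts are the same in both members. C6 carries the one group that varies. In one member it is a carbon with two methoxy groups and a hydrogen. In the other it is a ring with five fluorines. So the change sits directly on an atom that gains a bond. I fix the bond changes: C6-S5 forms and C3-O2 breaks. S5 stays on O2 as it bonds to C6.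

From the structures one would expect sulfur to act as the nucleophilic end and C6 as the electrophilic end. The forecaster reasoned that negative charge would build up on the C6 to C8 fragment. The forecaster argued that a group on C6 able to stabilize that charge would bring the barrier down. The forecaster expected the pentafluorophenyl group to do this through its inductive pull and its ring pi system. The forecaster judged that the dimethoxymethyl group would pull only mildly by induction and would have no pi system to accept charge. The forecaster expected the pentafluorophenyl member to have the lower barrier. The forecaster guessed a size for the gap as well.

For the energies, unless something else is named, barriers are counted from the minimum at the reactant end of the path and given in electronic energy, in the gas phase, at ωB97M-V/def2-TZVP//B3LYP-D3(BJ)/def2-SVP. The blind forecast that the pentafluorophenyl member would have the lower barrier does not hold: the barrier in electronic energy above the minimum at the reactant end of the path at ωB97M-V/def2-TZVP//B3LYP-D3(BJ)/def2-SVP in the gas phase for the dimethoxymethyl member, 18.5 kcal/mol, is lower than that for the pentafluorophenyl member, 24.6 kcal/mol. On the size of the gap, the blind forecast of 3.0 kcal/mol for the gap by which the pentafluorophenyl member would lie below the other, both barriers taken in electronic energy above the minimum at the reactant end of the path at ωB97M-V/def2-TZVP//B3LYP-D3(BJ)/def2-SVP in the gas phase, came out 9.1 kcal/mol too large. Member against member, the barrier in electronic energy above the minimum at the reactant end of the path at ωB97M-V/def2-TZVP//B3LYP-D3(BJ)/def2-SVP in the gas phase of the dimethoxymethyl member lies 6.1 kcal/mol below that of the pentafluorophenyl member.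

Now I go inside the two transition states and take the bonds one at a time. By bond order is meant the Wiberg bond order in the IAO basis, at B3LYP-D3(BJ)/def2-SVP. The group stands on C6. The next bond to ask about is C6-S5. The share of its change in bond order that C6-S5 has made at the transition state of the pentafluorophenyl member, 54%, is smaller than that at the transition state of the dimethoxymethyl member, 71%. Then the bond that breaks, C3-O2. The share of its change in bond order that C3-O2 has made at the transition state of the dimethoxymethyl member, 45%, is smaller than that at the transition state of the pentafluorophenyl member, 53%. Now each member on its own. At the transition state of the dimethoxymethyl member, C3-O2 is less advanced than C6-S5. At the transition state of the pentafluorophenyl member, C6-S5 and C3-O2 are about equally far along. How evenly do the two bonds move? The synchronicity at the transition state of the dimethoxymethyl member, 0.77, is smaller than that at the transition state of the pentafluorophenyl member, 0.99. And both bonds taken as a pair? The mean share of their change in bond order that the two forming and breaking bonds have made at the transition state of the pentafluorophenyl member, 53%, and that at the transition state of the dimethoxymethyl member, 58%, are about the same. Where does the saddle point sit on the path? The transition state is central in both members. Where does each step end? The reaction energy in electronic energy between the minima at the two ends of the path at ωB97M-V/def2-TZVP//B3LYP-D3(BJ)/def2-SVP in the gas phase for the pentafluorophenyl member, 5.0 kcal/mol, is higher than that for the dimethoxymethyl member, 0.3 kcal/mol. I have one question left. Does the barrier go along with the share of change at C6-S5 in this pair?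

In this pair the lower barrier in electronic energy above the minimum at the reactant end of the path at ωB97M-V/def2-TZVP//B3LYP-D3(BJ)/def2-SVP in the gas phase goes with the larger share of its change in bond order that C6-S5 has made at the transition state. By experiment this kind of rearrangement runs downhill, even where a calculation makes it uphill: in solution, propargylic sulfenates as a rule turn wholly into the allenyl sulfoxides.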